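`C[CH2:1][CH2:4][CH:6](O)[CH3:8]`

Six atoms carry every change in this step: C1, C4, C6, C8, H8 and H1. At the saddle point they form a ring of six atoms, closed by the contact between the two hydrogens.

What is there at the start? The reactant is `CCCC(C)O`, with labels `C[CH2:1][CH2:4][CH:6](O)[CH3:8]`. C6 bears the hydroxyl group and is bonded to C4 on one side and to C8 on the other. C4 is bonded to C1. H1 is bonded to C1, and H8 is bonded to C8.

Which bonds must go? C1-H1 breaks, C8-H8 breaks, and C6-C4 breaks. The carbon chain is thereby split between C4 and C6.

What takes their place? H1-H8 forms, giving `[H][H]`. C4-C1 rises to a double bond, giving `C=CC`. C6-C8 rises to a double bond, giving `[CH2:8]=[CH:6]O`, which keeps the hydroxyl group on C6. One molecule has become three.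

How high is the barrier for a step that breaks three single bonds, and what does the step cost from end to end? An energy needs a convention, and here the level is B3LYP-D3(BJ)/def2-SVP in the gas phase and the energies are given in electronic energy, unless something else is named; a barrier is counted from the minimum at the reactant end of the path. For the climb the calculation gives a barrier of 90.9 kcal/mol in electronic energy above the minimum at the reactant end of the path at B3LYP-D3(BJ)/def2-SVP in the gas phase. For the whole step it gives a reaction energy of 55.4 kcal/mol in electronic energy between the minima at the two ends of the path at B3LYP-D3(BJ)/def2-SVP in the gas phase.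

What is left when the same functional is taken without its dispersion term? The calculation then gives a barrier of 92.1 kcal/mol in electronic energy above the minimum at the reactant end of the path at B3LYP/def2-SVP//B3LYP-D3(BJ)/def2-SVP in the gas phase. The end-to-end value becomes a reaction energy of 53.0 kcal/mol in electronic energy between the minima at the two ends of the path at B3LYP/def2-SVP//B3LYP-D3(BJ)/def2-SVP in the gas phase. As for the term itself, at B3LYP-D3(BJ)/def2-SVP, in electronic energy, the D3(BJ) dispersion term lowers the barrier, counted from the minimum at the reactant end of the path, by 1.3 kcal/mol.

What does the other functional, with its own basis set, make of the same step? The calculation gives a barrier of 99.4 kcal/mol in electronic energy above the minimum at the reactant end of the path at ωB97M-V/def2-TZVP//B3LYP-D3(BJ)/def2-SVP in the gas phase. Between the ends of the path it gives a reaction energy of 55.6 kcal/mol in electronic energy between the minima at the two ends of the path at ωB97M-V/def2-TZVP//B3LYP-D3(BJ)/def2-SVP in the gas phase.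

How far does the barrier move against the level at which the geometries were found? In the calculation, going from B3LYP-D3(BJ)/def2-SVP to ωB97M-V/def2-TZVP//B3LYP-D3(BJ)/def2-SVP, in electronic energy in the gas phase, raises the barrier, counted from the minimum at the reactant end of the path, by 8.5 kcal/mol.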